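At the reactant end of the path stands the structure on the left of `C[C:5]([CH3:7])=[CH:10][N-:9][N+:3]#[C:1]c1ccc(Cl)cc1>>C[C:5](=[CH2:7])/[CH:10]=[N:9]\[N:3]=[CH:1]\c1ccc(Cl)cc1`, with every bond as drawn there. Read the chain from the aryl side. C1 carries the chlorophenyl ring and is triply bonded to N3, which bears the formal positive charge. N3 is joined to N9, which bears the formal negative charge. N9 is joined to C10, a carbon with one hydrogen, and C10 is doubly bonded to C5. C5 carries two methyl groups, and one of them, C7, holds the hydrogen named H7. On the right of the arrow, the former H7 sits on C1, C7 is a methylene end, and the formal charges are gone. The ring with its chlorine and the second methyl group on C5 are drawn alike on both sides.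

The step drawn here, read from left to right, is a [1,6] shift of hydrogen from a methyl group, cis to the dipole on the far carbon of the vinyl group, to the nitrile carbon of an N-vinyl nitrile imine, giving an azine. This shift is one of two rival steps of this nitrile imine, and this calculation does not show it to beat the other, ring closure to a 4H-pyrazole.

The drawn changes can be named one by one. H7-C1 forms and H7-C7 breaks: one bond of each kind. C7-C5 rises to a double bond, C10-N9 rises to a double bond as well, and C5-C10 drops to a single bond. N3-C1 is drawn triple on the left and double on the right. H7 thus travels from C7 to C1, at the two ends of a chain that runs through C5, C10, N9 and N3.

Two conventions apply to all that comes next. Energies are given in electronic energy at B3LYP-D3(BJ)/def2-SVP in the gas phase and a barrier is counted from the minimum at the reactant end of the path, unless something else is named. The bond orders are of Wiberg's kind, in the IAO basis.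

The atom to watch is H7, between C7 and C1: at 1% of the stretch of the path in which the bonds change, the electronic energy at B3LYP-D3(BJ)/def2-SVP in the gas phase is 10.0 kcal/mol above the minimum at the reactant end of the path, with H7-C1 at 2.01 Å (bond order 0.05), H7-C7 at 1.11 Å (0.90).

Where does the transition state lie? 52% of the stretch of the path in which the bonds change lies before the transition state. How far have the bond changes come there? Judged by how far the bond changes have come at the transition state, 47% on average (under 40% early, over 60% late), the transition state is central; the per cent of the stretch says where it lies on the way, which is another measure. How high is it? The calculation gives a barrier of 21.1 kcal/mol at B3LYP-D3(BJ)/def2-SVP in the gas phase, in electronic energy, above the minimum at the reactant end of the path. Next to it stands a barrier of 21.6 kcal/mol at ωB97M-V/def2-TZVP//B3LYP-D3(BJ)/def2-SVP in the gas phase, in electronic energy, above the minimum at the reactant end of the path. The path has a single stage.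

H7 is next read at C1 and C7 again: at 99% of the stretch of the path in which the bonds change, the electronic energy at B3LYP-D3(BJ)/def2-SVP in the gas phase is 4.5 kcal/mol above the minimum at the reactant end of the path, with H7-C1 at 1.10 Å (bond order 0.87), H7-C7 at 2.01 Å (0.04). The point at 99% of that stretch is not the path's end: its energy stands 28.5 kcal/mol above the minimum at the product end of the path. The drawn step carries a -24.0 kcal/mol reaction energy at B3LYP-D3(BJ)/def2-SVP in the gas phase, in electronic energy, between the minima at the two ends of the path.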